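`C[C:6](C)=[CH2:9].O=[C:1]1CC[CH2:3]1`

Two methyl groups sit on C6 of isobutene, `C[C:6](C)=[CH2:9]`, and its other alkene carbon, C9, is a methylene end carrying two hydrogens. In cyclobutanone, `O=[C:1]1CC[CH2:3]1`, C1 is the carbonyl carbon, with the oxygen doubly bonded to it, and C3 is a ring methylene attached directly to C1. The step as drawn is `C[C:6](C)=[CH2:9].O=[C:1]1CC[CH2:3]1>>C[C:6]1(C)[CH2:9][C:1](=O)CC[CH2:3]1`. Its class: steps of two public data sets, computed anew, in which bonds between the same elements form, break and change their order in the same pattern.

What else is attached at the reacting atoms? C6 carries no hydrogen: its two methyl groups and its double bond to C9 are all that it has. C1 carries no hydrogen either, and its remaining ring bond goes to a methylene that takes no part in the change. C3 is joined to that ring's other unlabelled methylene and carries two hydrogens.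

Which bonds change? Two bonds form, C6-C3 and C9-C1. One bond breaks, C3-C1, which is a bond of the four-membered ring. C6-C9 drops to a single bond. The carbon-oxygen double bond stands on both sides of the arrow as drawn, and no hydrogen changes its carbon.

What shape do the reacting atoms take at the saddle point? There C1, C3, C6 and C9 form a ring of four atoms.

What is new in the product? The compound `C[C:6]1(C)[CH2:3]CC[C:1](=O)[CH2:9]1` is a cyclohexanone, and its six-membered ring is new. C6 is now a ring carbon bearing both methyl groups, C3 and C9 are the ring methylenes on either side of it, and C9 is attached to the carbonyl carbon C1.

Geometries from B3LYP-D3(BJ)/def2-SVP; on them electronic energies in the gas phase, barriers from the separated molecules. At B3LYP/def2-SVP this step's barrier is 57.0 kcal/mol, at B3LYP-D3(BJ)/def2-SVP 48.5 kcal/mol: a move by -8.5 kcal/mol. Among the 189 steps of its class computed alike the median move is -7.1 kcal/mol; between -8.6 kcal/mol and -5.6 kcal/mol lie eight of ten: this step lies inside that span. What to allow for on a next step of this class computed alike: 1.5 kcal/mol around the barrier at B3LYP/def2-SVP with the class's median added, as in eight of ten or more of these steps. This step's own sum, 49.9 kcal/mol, misses its barrier at B3LYP-D3(BJ)/def2-SVP by 1.4 kcal/mol: within the allowance; with nothing added the two barriers lie 8.5 kcal/mol apart; this step is one of the 189 steps counted.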